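Seeing `N#CC[N:6]=[N+:1]=[N-:4].Fc1ccccc1[C:7]#[CH:8]>>N#CC[n:6]1[n:1][n:4][c:7](-c2ccccc2F)[cH:8]1`, the forecaster thought of one transition state that should carry both new bonds. I read the drawing before anything else. N6 carries a methylene, and the methylene carries the cyano group. N1 sits in the middle of the chain of three nitrogens, bonded to N6 and N4. N4 is the terminal nitrogen. C7 carries the ring with the ortho fluorine. C8 is the terminal carbon of the triple bond, with its hydrogen. Two bonds form: N6-C8 and N4-C7. The product holds a new ring of five atoms. I commit to that reading and move on.

The step drawn here, read from left to right, is a 1,3-dipolar cycloaddition of an azide to an alkyne. Partner A is `N#CC[N:6]=[N+:1]=[N-:4]`, which bears N1, N4 and N6, and partner B is `[CH:8]#[C:7]c1ccccc1F`, which bears C7 and C8.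

I set out the forecaster's reasoning now, one link at a time. The forecaster reasoned that the cyano group would act on partner A only weakly through the methylene. It reasoned that the ring and the fluorine would give partner B moderate help at best. The forecaster concluded that neither partner should be strongly activated. It inferred that the step would be sluggish, and it guessed a figure for the barrier above the complex. The forecaster mistakenly thought that N4 would be the more nucleophilic end of partner A, though in an azide that end is the substituted nitrogen, here N6. It thought that the ring on C7 would stabilise a developing positive charge. So N4-C7 should be the shorter partial bond, and N6-C8 should be the longer one. It guessed a length for each. The forecaster argued that a strongly exergonic step should push the transition state early on the coordinate. It concluded that the transition state would be early.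

I leave the reasoning there and go to the calculation. I begin with the separate partners and their frontier orbitals. Which pairing has the narrower gap? The gap from the HOMO of partner B to the LUMO of partner A at B3LYP-D3(BJ)/def2-SVP, 5.1 eV, is smaller than the gap from the HOMO of partner A to the LUMO of partner B at B3LYP-D3(BJ)/def2-SVP, 6.6 eV.

Energies are next, and I fix their footing once. Unless something else is named, barriers are counted from the complex of the two partners and given in free energy (low modes after Grimme, 1 M), in the gas phase, at ωB97X-D/def2-TZVP//B3LYP-D3(BJ)/def2-SVP. I take the whole step before the climb. Between its ends the calculation has a reaction energy of -61.7 kcal/mol in free energy (low modes after Grimme, 1 M) between the minima at the two ends of the path at ωB97X-D/def2-TZVP//B3LYP-D3(BJ)/def2-SVP in the gas phase. What about the shape of the route? The path has a single stage. Now the climb. The computed answer is a barrier of 26.2 kcal/mol in free energy (low modes after Grimme, 1 M) above the complex of the two partners at ωB97X-D/def2-TZVP//B3LYP-D3(BJ)/def2-SVP in the gas phase. The blind forecast of 27.5 kcal/mol for the barrier in free energy (low modes after Grimme, 1 M) above the complex of the two partners at ωB97X-D/def2-TZVP//B3LYP-D3(BJ)/def2-SVP in the gas phase was 1.3 kcal/mol too high, which counts as a hit.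

Now the geometry of the saddle point, one bond at a time. The optimised structure has an N6-C8 distance of 2.12 Å at the transition state. The forecast of 2.30 Å for N6-C8 was 0.18 Å too long. The other new bond comes next, with an N4-C7 distance of 2.28 Å. The forecast of 2.16 Å for N4-C7 was 0.12 Å too short, which counts as a hit. Side by side, N6-C8 at the transition state, 2.12 Å, is shorter than N4-C7, 2.28 Å. The forecaster's guess that N4-C7 would be the shorter partial bond does not hold. For scale, the path ends with an N6-C8 distance of 1.36 Å at the product end of the path and an N4-C7 distance of 1.37 Å.

I look at the motion across the saddle point. The structure has a single imaginary frequency of 425i cm-1. Of the stretching of the two forming bonds in the imaginary mode, N6-C8 makes up 48%. Of the stretching of the two forming bonds in the imaginary mode, N4-C7 makes up 52%.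

How far have the bonds come? I need the yardstick first. Bond orders are Wiberg bond orders in the IAO basis and charges are IAO charges, at B3LYP-D3(BJ)/def2-SVP. The saddle point holds N6-C8 with a bond order of 0.31 at the transition state and N4-C7 with a bond order of 0.26. Inside the partners it holds N1-N4 with a bond order of 2.19 and C8-C7 with a bond order of 2.49. I turn these into progress. N6-C8 has made 25% of its change in bond order. N4-C7 has made 20% of its change in bond order. At the transition state, N6-C8 and N4-C7 are about equally far along. On average the two forming bonds stand at 22% of their change in bond order at the transition state. The blind forecast that the transition state would be early holds: the transition state is early.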